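A: Start from `C=[CH:6][C:4](C)(C[CH:7]=[O:9])[NH2:2]`. C4 is a carbon with four carbon or nitrogen neighbours: a methyl group, the amino nitrogen N2, the vinyl carbon C6 and a methylene group. That methylene leads to the aldehyde carbon C7, which is doubly bonded to O9. H2 sits on N2.

B: And the product?

A: `[H]/[N:2]=[C:4](\C)C[CH:7]([OH:9])[CH:6]=C`. The vinyl group has moved from C4 to C7, and H2 has moved from N2 to O9.

B: Name the bonds for me.

A: C7-C6 forms and O9-H2 forms. C4-C6 breaks and N2-H2 breaks. C4-N2 rises to a double bond, and C7-O9 drops to a single bond. An amino aldehyde becomes an imine that carries an alcohol.

B: How are the reacting atoms arranged at the saddle point?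

A: There they form a ring of six atoms.

B: Where do the geometries come from?

A: The saddle point and the minima on both sides were optimised at B3LYP-D3(BJ)/def2-SVP. The other levels are single points on those structures.

B: Then two questions are open. How high is the barrier, and how does the number differ between these levels? State the convention before any energy.

A: Here it is: barriers are counted from the minimum at the reactant end of the path; unless something else is named they are given in electronic energy, in the gas phase, at B3LYP-D3(BJ)/def2-SVP.

B: Shifts before barriers, please, beginning with the level that keeps the basis set of the geometry.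

A: In electronic energy in the gas phase, the change from B3LYP-D3(BJ)/def2-SVP to B3LYP/def2-SVP//B3LYP-D3(BJ)/def2-SVP moves the barrier, counted from the minimum at the reactant end of the path, by 0.4 kcal/mol, which counts as about the same.

B: Next, the two levels with the other basis set.

A: In electronic energy in the gas phase, the change from B3LYP-D3(BJ)/def2-SVP to M06-2X/def2-TZVP//B3LYP-D3(BJ)/def2-SVP raises the barrier, counted from the minimum at the reactant end of the path, by 5.7 kcal/mol.

B: And the remaining one?

A: In electronic energy in the gas phase, the change from B3LYP-D3(BJ)/def2-SVP to ωB97M-V/def2-TZVP//B3LYP-D3(BJ)/def2-SVP raises the barrier, counted from the minimum at the reactant end of the path, by 5.8 kcal/mol.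

B: Now the barriers themselves, in that order.

A: For this transfer of the vinyl group and of H2, keeping the structures of the saddle point and of the minima on both sides as B3LYP-D3(BJ)/def2-SVP gave them, the barrier in electronic energy above the minimum at the reactant end of the path in the gas phase is 54.3 kcal/mol at B3LYP-D3(BJ)/def2-SVP, 54.7 kcal/mol at B3LYP/def2-SVP, 60.0 kcal/mol at M06-2X/def2-TZVP and 60.0 kcal/mol at ωB97M-V/def2-TZVP.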